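Start with the groups at the reacting atoms in `Clc1ccc([C:7]#[N+:9][S-:5])cc1.c1coc([C:1]#[CH:8])n1>>Clc1ccc(-[c:7]2[n:9][s:5][c:1](-c3ncco3)[cH:8]2)cc1`: C7 carries a chlorophenyl ring, C1 carries an oxazole ring, and C8 carries one hydrogen. As drawn, from left to right, this step is a 1,3-dipolar cycloaddition of a nitrile sulfide to an alkyne. Two molecules stand on the left. The nitrile sulfide `[S-:5][N+:9]#[C:7]c1ccc(Cl)cc1` has a chain of three atoms, C7, N9 and S5, with a triple bond between C7 and N9, a formal plus charge on N9 and a formal minus charge on S5. Its chlorine sits on the benzene ring at the position opposite C7. The alkyne `[CH:8]#[C:1]c1ncco1` is terminal: C1 and C8 share a triple bond, and C8 ends the molecule. C1 is joined to the oxazole carbon that lies between the ring oxygen and the ring nitrogen. One molecule stands on the right, `Clc1ccc(-[c:7]2[cH:8][c:1](-c3ncco3)[s:5][n:9]2)cc1`, an isothiazole: a five-membered ring with nitrogen and sulfur as neighbours. Two bonds are new, C7-C8 and S5-C1. The first links the carbon bearing the chlorophenyl ring to the carbon bearing the hydrogen, and the second links sulfur to the carbon bearing the oxazole. Between C7 and N9, and between C8 and C1, the drawing has triple bonds on the left and ring bonds on the right. No pair of bonded atoms comes apart. The product carries neither formal charge. The geometries come from B3LYP-D3(BJ)/def2-SVP and stay the same at both levels; each reaction energy is taken between the separate, relaxed molecules of the two sides; electronic energies in the gas phase are used throughout. This step's reaction energy reads -85.0 kcal/mol at B3LYP-D3(BJ)/def2-SVP and -82.0 kcal/mol at B3LYP-D3(BJ)/def2-TZVP: a shift of +3.0 kcal/mol. For this class (396 counted steps), the shift has a median of +3.0 kcal/mol, eight of ten from +1.8 kcal/mol to +4.3 kcal/mol; this step, one of those counted, lies inside that span. For a further step in this class, the estimate of the reaction energy at B3LYP-D3(BJ)/def2-TZVP is the value at B3LYP-D3(BJ)/def2-SVP plus 3.0 kcal/mol; 1.3 kcal/mol is the margin, as far as that span reaches from the median; such a margin covers the move from one level to the other and says nothing of the error left at the second. On this step -85.0 kcal/mol plus 3.0 kcal/mol gives -82.0 kcal/mol, which is the value computed at B3LYP-D3(BJ)/def2-TZVP to the tenth.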